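The forecaster thought of a single ring on seeing two structures. I put them down as drawn: `CC(C)[C:9]#[N+:5][O-:8].CS[C:4]#[C:6]C>>CS[c:4]1[o:8][n:5][c:9](C(C)C)[c:6]1C`. As drawn, from left to right, this step is a 1,3-dipolar cycloaddition of a nitrile oxide to an alkyne. Partner A is `CC(C)[C:9]#[N+:5][O-:8]`, which bears N5, O8 and C9, and partner B is `C[C:6]#[C:4]SC`, which bears C4 and C6.

Now I read the drawing, atom by atom. C9 carries the isopropyl group and is triple-bonded to N5. N5 bears a formal plus charge. O8 bears a formal minus charge. C4 carries the methylthio group. C6 carries the methyl group. A triple bond joins C4 and C6. Two bonds form: C9-C6 and O8-C4. Each new bond joins an end of partner A to an end of partner B. I count the atoms of the product ring: O8, N5, C9, C6, C4. That makes five, so the drawn product has a five-membered ring. I commit to that reading and move on.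

Back to the forecaster. It reasoned that the sulfur group would lower the barrier somewhat. It judged that this group would activate the alkyne only mildly. The forecaster expected a strongly exothermic step, and it concluded that the transition state would be early. The forecaster pictured two long forming bonds at that point. It reasoned that O8-C4 would be the longer of the two, because C9 should be the more reactive end of partner A. The forecaster guessed one figure for the barrier and one for each forming bond.

Now I turn to the calculation, and to the energies. Unless something else is named, an energy here is an electronic energy at ωB97M-V/def2-TZVP on geometries from B3LYP-D3(BJ)/def2-SVP in the gas phase and a barrier is counted from the separated molecules. The whole step comes with a reaction energy of -81.4 kcal/mol between the separate, relaxed molecules of the two sides, in electronic energy at ωB97M-V/def2-TZVP//B3LYP-D3(BJ)/def2-SVP in the gas phase. The climb comes out as a barrier of 17.3 kcal/mol above the separated molecules, in electronic energy at ωB97M-V/def2-TZVP//B3LYP-D3(BJ)/def2-SVP in the gas phase. The blind forecast of 13.0 kcal/mol for the barrier in electronic energy above the separated molecules at ωB97M-V/def2-TZVP//B3LYP-D3(BJ)/def2-SVP in the gas phase turned out 4.3 kcal/mol too low.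

Next I want the geometry of the crossing point. The optimised structure has a single imaginary frequency of 402i cm-1. I take the carbon-carbon bond now. Here I find C9-C6 measuring 2.22 Å at the transition state. The forecast of 2.20 Å for C9-C6 turned out 0.02 Å too short, which counts as a hit. I keep beside it C9-C6 measuring 1.44 Å at the product end of the path. Now the carbon-oxygen bond. The computed structure has O8-C4 measuring 2.51 Å at the transition state. The forecast of 2.42 Å for O8-C4 turned out 0.09 Å too short, which counts as a hit. For comparison I note O8-C4 measuring 1.35 Å at the product end of the path.

What moves in the imaginary mode? C9-C6 makes up 73% of the stretching of the two forming bonds in the imaginary mode, and O8-C4 makes up 27% of the stretching of the two forming bonds in the imaginary mode.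

I go to the orbitals of the separate partners. Partner A shows the HOMO of partner A at -6.8 eV at B3LYP-D3(BJ)/def2-SVP and the LUMO of partner A at 0.6 eV at B3LYP-D3(BJ)/def2-SVP. Partner B shows the HOMO of partner B at -5.8 eV at B3LYP-D3(BJ)/def2-SVP and the LUMO of partner B at 0.2 eV at B3LYP-D3(BJ)/def2-SVP. The gap from the HOMO of partner A to the LUMO of partner B at B3LYP-D3(BJ)/def2-SVP, 6.9 eV, is larger than the gap from the HOMO of partner B to the LUMO of partner A at B3LYP-D3(BJ)/def2-SVP, 6.4 eV.

Charges and bond orders come next. The charges are IAO charges and the bond orders are of Wiberg's kind, in the IAO basis, at B3LYP-D3(BJ)/def2-SVP. Which way does charge go? Partner A has taken up 0.03 e of charge at the transition state, and partner B has given up 0.03 e of charge at the transition state. On the oxygen I set O8 with a charge of -0.40 e at the reactant end of the path beside O8 with a charge of -0.35 e at the transition state.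

Now the bonds themselves. The two new ones stand at C9-C6 with a bond order of 0.27 and O8-C4 with a bond order of 0.16. The ones already drawn in partner A and partner B stand at N5-O8 with a bond order of 1.40, C9-N5 with a bond order of 2.13 and C6-C4 with a bond order of 2.45. Along the path the bonds change in one stage, and along the path O8-C4 lags behind C9-C6. I also record a synchronicity of 0.77 at the transition state.

How far have the two new bonds come? C9-C6 has made 22% of its change in bond order at the transition state, and O8-C4 has made 14% of its change in bond order. The two forming bonds have made 18% of their change in bond order on average. The blind forecast that the transition state would be early holds: the transition state is early.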